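`CCOc1cc[c:5]([O:1][C:4](C)=[S:9])cc1`

A para-ethoxyphenyl ring is bonded through its carbon C5 to O1, and O1 in turn to C4, which bears a methyl group and a double bond to S9: `CCOc1cc[c:5]([O:1][C:4](C)=[S:9])cc1>>CCOc1cc[c:5]([S:9][C:4](C)=[O:1])cc1`.

As drawn, from left to right, this step is a 1,3 shift of an aryl group from oxygen to sulfur in O-aryl thiono compounds.

The left-hand molecule, `CCOc1cc[c:5]([O:1][C:4](C)=[S:9])cc1`, is a thionoester: O1 bridges the ring carbon C5 and the thiocarbonyl carbon C4, and S9 is terminal, bonded to C4 alone. The right-hand molecule, `CCOc1cc[c:5]([S:9][C:4](C)=[O:1])cc1`, is its isomer, a thioester: S9 is the bridge between C5 and C4, and O1 is the terminal carbonyl oxygen, bonded to C4 alone. The new bond on the product side is C5-S9, which joins the ring carbon to sulfur; the bond that is gone is C5-O1. The drawing also exchanges the double bond at C4: O1-C4 rises to a double bond, and C4-S9 drops to a single bond. C5 is a carbon of a six-membered aromatic ring and carries no hydrogen; both of its ring neighbours bear one hydrogen each, with no substituent next to the reacting carbon. Neither molecule carries a formal charge.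

One set of geometries, optimised at B3LYP-D3(BJ)/def2-SVP, serves both levels; the comparison is of electronic energies in the gas phase; by reaction energy is meant the difference between the reactant and the product, each at its lowest located minimum. The reaction energy of this step is -11.7 kcal/mol at B3LYP-D3(BJ)/def2-SVP, -13.0 kcal/mol at ωB97M-V/def2-TZVP; that is a shift of -1.3 kcal/mol. In this class, with 253 steps counted, the median shift is -1.4 kcal/mol and eight of ten fall between -1.9 kcal/mol and -1.0 kcal/mol; among those counted, this step lies inside that span. On a further step of the class, the estimate of the reaction energy at ωB97M-V/def2-TZVP is the value at B3LYP-D3(BJ)/def2-SVP less 1.4 kcal/mol, give or take 0.5 kcal/mol (how far that span reaches from its median); the margin tells how well the one level can stand in for the other in this class, not how accurate either is. This step by the rule: -11.7 kcal/mol less 1.4 kcal/mol comes to -13.1 kcal/mol; the calculation at ωB97M-V/def2-TZVP has -13.0 kcal/mol; the difference, 0.1 kcal/mol, is inside the margin; the rule aside, 1.3 kcal/mol separates the value at B3LYP-D3(BJ)/def2-SVP from the value at ωB97M-V/def2-TZVP.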